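`[CH:5]#[N+:4][S-:2].CS[CH:1]=[CH2:7]`

Student: What does putting a dimethoxymethyl group in place of the hydrogen on C5 do to this reaction?

Tutor: Let us begin with what stays the same. The alkene partner is `CS[CH:1]=[CH2:7]` in both reactions, with its methylthio group on C1 and its methylene end at C7. The chain of C5, N4 and S2 is also common to both, with a positive formal charge on N4 and a negative one on S2. Drawn with labels, the hydrogen member is `[CH:5]#[N+:4][S-:2].CS[CH:1]=[CH2:7]>>CS[C@H:1]1[CH:5]=[N:4][S:2][CH2:7]1` and the dimethoxymethyl member is `COC(OC)[C:5]#[N+:4][S-:2].CS[CH:1]=[CH2:7]>>COC(OC)[C:5]1=[N:4][S:2][CH2:7][C@H:1]1SC`. In each reaction two bonds form, C5-C1 and S2-C7, in the same step. C1-C7 drops to a single bond. Each product is a five-membered ring.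

One thing differs: the group on C5. That atom gains a bond in the reaction, so the change sits right on a reacting atom. Two questions are open. How high is the barrier in each member? And what happens at C5 itself at the transition state?

Energies are given in electronic energy at ωB97M-V/def2-TZVP//B3LYP-D3(BJ)/def2-SVP in the gas phase, unless something else is named, and a barrier is counted from the separated molecules. Going from the hydrogen member to the dimethoxymethyl member lowers the barrier in electronic energy above the separated molecules at ωB97M-V/def2-TZVP//B3LYP-D3(BJ)/def2-SVP in the gas phase by 2.8 kcal/mol, from 10.7 kcal/mol to 7.9 kcal/mol.

Now look at the transition state of each member. The charges are IAO charges and the bond orders are of Wiberg's kind, in the IAO basis, at B3LYP-D3(BJ)/def2-SVP. The transition state is early in both members. The group stands on C5. The bond to ask about is C5-C1, then S2-C7. How do these two compare in the hydrogen member? At the transition state of the hydrogen member, C5-C1 and S2-C7 are about equally far along. And across the two members, how far have the forming bonds come, and how evenly? The two members are about the same in the mean share of their change in bond order that the two forming bonds have made, the charge on S2, the charge on C1, the charge on C7 and the synchronicity, all at the transition state.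

Next comes the atom that carries the new group. What charge does C5 hold at the saddle point? The charge on C5 at the transition state of the hydrogen member, -0.04 e, is more negative than that at the transition state of the dimethoxymethyl member, 0.09 e.

Where does the step end? Both products hold C5 double-bonded to N4, with the methylthio group still on C1. The reaction energy in electronic energy between the separate, relaxed molecules of the two sides at ωB97M-V/def2-TZVP//B3LYP-D3(BJ)/def2-SVP in the gas phase for the hydrogen member, -52.3 kcal/mol, is higher than that for the dimethoxymethyl member, -54.1 kcal/mol.

One last comparison remains, for you to set beside the first pair of barriers. The barrier in electronic energy above the separated molecules at B3LYP-D3(BJ)/def2-SVP in the gas phase for the dimethoxymethyl member, 2.0 kcal/mol, is lower than that for the hydrogen member, 5.9 kcal/mol.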